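In the structure on the left of `CC(C)(C)[S@H+:3][SiH2-:7]>>CC(C)(C)[S:3][SiH3:7]`, a tert-butyl group sits on S3, the atom that also carries H3, and two further hydrogens sit on the neighbouring Si7. As drawn, from left to right, this step is a shift of a hydrogen from sulfur to silicon in the Lewis adduct of a silylene with a single thiol molecule, the second half of the insertion into the S-H bond, computed in the gas phase. The reactant `CC(C)(C)[SH+:3][SiH2-:7]` is a neutral molecule drawn with two formal charges: a plus on S3 and a minus on Si7, each of these atoms with three bonds. The drawing gives S3 a defined configuration in the reactant. The product `CC(C)(C)[S:3][SiH3:7]` is a silyl sulfide, drawn with a formal charge on none of its atoms. In it S3 has two bonds and is no stereocentre, while Si7 has four bonds and bears three hydrogens, the former H3 among them. The step places H3 on Si7. One bond is new on the product side, Si7-H3, and one is gone, S3-H3.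

In this class one molecule becomes another; geometries, harmonic frequencies and energies are all computed at B3LYP-D3(BJ)/def2-SVP in the gas phase; each reaction energy is the difference between the reactant and the product, each at its lowest located minimum: what the product side has, less what the reactant side has; 298.15 K, every species an ideal gas at 1 atm; the entropy term means minus the temperature times the entropy of the product side less that of the reactant side, so lost entropy shows as a plus. This step's reaction energy: -40.9 kcal/mol in electronic energy, -40.1 kcal/mol in free energy; the correction is +0.8 kcal/mol. The number of molecules stays the same, so translation and nearly all rotation carry over: the entropy term alone comes to +0.2 kcal/mol; the rest of the correction, +0.6 kcal/mol, is zero-point energy and thermal enthalpy. For the 17,607 computed steps of whatever class in which one molecule becomes another, the largest with 26 non-hydrogen atoms, the corrections have their median at +0.1 kcal/mol; -1.6 kcal/mol to +3.1 kcal/mol holds four in five; without a class to go by, the rule by the count of molecules gives the estimate: the electronic reaction energy itself, with a margin of 3.0 kcal/mol. The 141 steps counted for this class have their median correction at +1.3 kcal/mol, and four in five of the corrections lie between +0.5 kcal/mol and +2.2 kcal/mol; this step's own correction lies inside that range. Knowing the class sharpens the estimate: add 1.3 kcal/mol to the electronic reaction energy of a further step to reach the one in free energy, margin 0.9 kcal/mol, that range's farthest reach from its median, which covers at least four in five of the counted steps; the margins told here describe the correction's spread, not the reaction energy's accuracy; 0.9 kcal/mol on a median correction of 1.3 kcal/mol: more than half: what the class adds for a further step is the direction of the correction more than a number. Here the rule by the count of molecules leaves -40.9 kcal/mol as it stands, and the calculation gives -40.1 kcal/mol: a gap of 0.8 kcal/mol, inside that rule's margin of 3.0 kcal/mol. Worked with the class's median, -40.9 kcal/mol plus 1.3 kcal/mol comes to -39.6 kcal/mol, which lies 0.5 kcal/mol from the computed -40.1 kcal/mol, inside the class's margin of 0.9 kcal/mol; of the two the class's rule lands nearer.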